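How high is the barrier of this step, and how long are the forming bonds at its transition state?

Begin with the drawing: `[C@@]1(C)(OC(C)=O)C(=O)C(=C2C=C(/C=C/C(=C/[C@H](CC)C)C)N(C[C:5]#[CH:8])C=C2C1=O)Cl.C1CCCC(C1)[N:2]=[N+:3]=[N-:4]>>C(=C\C1N(C=C2C([C@](OC(C)=O)(C)C(C(=C2C=1)Cl)=O)=O)C[c:5]1[n:4][n:3][n:2](C2CCCCC2)[cH:8]1)/C(=C/[C@H](CC)C)C`. On the left stands the substrate, a fused pair of six-membered rings. One ring holds the ring nitrogen, and a diene side chain sits on the carbon next to that nitrogen. The other ring holds two ketone groups, a chlorine, and a carbon that bears a methyl group and an acetate group. A methylene group on the ring nitrogen carries the alkyne, so C5 is the inner alkyne carbon and C8 is the terminal one, with its hydrogen. In the cyclohexyl azide, N2 bears the ring, N3 is the middle nitrogen with the formal positive charge, and N4 is the terminal nitrogen with the formal negative charge. On the right, C8-N2 and C5-N4 are new bonds, and the product holds a five-membered triazole ring.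

Read left to right, the step is a cycloaddition of an azide to a terminal alkyne that gives the 1,4-triazole.

Now take the place of a forecaster, before any calculation. The forecaster saw the structures, the bonds that change, the method and what was asked, but no number. The forecaster judged the alkyne to be essentially unactivated because a methylene group separates it from the conjugated core. The forecaster thought the step should behave like a simple propargyl system with an ordinary alkyl azide. The forecaster reasoned that the azide would have to bend and the alkyne would have to distort before the new bonds gained strength. The forecaster assumed that dispersion contact in the transition state should bring the barrier slightly below that of small models. For the bonds, the forecaster reasoned that N2 would carry the larger coefficient in the highest occupied orbital of the azide. The forecaster judged the terminal carbon C8 to be the more open alkyne carbon. The forecaster expected C8-N2 to be the shorter forming bond and C5-N4 to be the longer one.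

Now the calculation.

OrbMol v2 (a neural network potential) provided the structures and energies. The potential was fitted to ωB97M-V/def2-TZVPD. A small network taught on related steps at the potential's target DFT level corrected geometries and energies alike.

The measure is gas-phase electronic energy, from the separated molecules. Across the whole step the computation shows an energy of reaction of -83.5 kcal/mol, between the isolated, relaxed molecules of the two sides. For the climb itself it has a barrier that comes to 14.9 kcal/mol. The blind forecast of 17.0 kcal/mol for the barrier lies 2.1 kcal/mol over the calculated value. One starting conformer underlies the barrier.

Take the triazole ring on the right: it has C8-N2 at 1.35 Å at the product end and C5-N4 at 1.35 Å at the path's end.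

GFN2-xTB gave the Wiberg bond orders and the charges. The alkyne unit at the transition state shows a bond order of 2.59 for C8-C5 in the transition state. The azide unit shows a bond order of 1.51 for N2-N3 and a bond order of 2.05 for N3-N4. The forming bonds show a bond order of 0.26 for C8-N2 and a bond order of 0.26 for C5-N4.

Turning to distances, the optimised structure has C8-N2 of length 2.11 Å in the transition state. The forecast of 2.08 Å for C8-N2 is 0.03 Å shorter than the calculated value. The other forming bond appears with a C5-N4 separation of 2.17 Å at the saddle point. The forecast of 2.22 Å for C5-N4 is 0.05 Å longer than the calculated value.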